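I start with what the forecaster could see: the structures, the bonds that change, the level and the medium. It could see no number of the calculation. So I look at the same drawing first, and here it is: `FC(F)(F)/[C:5](=[CH:1]\CCCC[CH:8]=[CH2:9])[CH:2]=[CH2:7]>>FC(F)(F)[C:5]1=[CH:2][CH2:7][CH2:9][C@H:8]2CCCC[C@H:1]21`.

The step drawn here, read from left to right, is an intramolecular Diels-Alder reaction.

Now I read the structures. The chain C7, C2, C5, C1 is the diene, and the trifluoromethyl group stands on C5. The terminal alkene is C8-C9. Four methylene carbons link C1 to C8. Two bonds form: C1-C8 and C7-C9. C1-C5 drops to a single bond, and so do C2-C7 and C8-C9. C5-C2 rises to a double bond. The product as drawn has two fused six-membered rings. C1 and C8 each carry the tether, while C7 and C9 are terminal carbons.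

Now the forecast. The forecaster reasoned that C1-C8 would stay long, with a substituted carbon at each end. It expected the constraint of the forming ring to keep that bond stretched as well. The forecaster expected C7-C9 to be the shorter of the two, since it would join two unsubstituted ends. The forecaster expected a central transition state because both bonds would be partly formed. The forecaster thought the trifluoromethyl group would give no great acceleration against an unactivated alkene. It reasoned that the tether would help somewhat and that forcing the cis fusion would cost something. The forecaster concluded that the barrier would be an ordinary one for a thermal reaction with an unactivated partner.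

I turn to the calculation and take the lengths. The optimised saddle point has a C1-C8 distance of 2.32 Å at the transition state. The forecast of 2.35 Å for C1-C8 came out 0.03 Å too long, which counts as a hit. The same structure shows a C7-C9 distance of 2.26 Å. The forecast of 2.15 Å for C7-C9 came out 0.11 Å too short, which counts as a hit. C1-C8 at the transition state, 2.32 Å, is longer than C7-C9, 2.26 Å. For scale, the finished product has a C1-C8 distance of 1.56 Å at the product end of the path and a C7-C9 distance of 1.54 Å.

The next question needs a definition: by bond order is meant the Wiberg bond order in the IAO basis, by charge the IAO charge, at B3LYP-D3(BJ)/def2-SVP. How far have the bonds come at the saddle point? The forming bonds reach a bond order of 0.31 for C1-C8 at the transition state and a bond order of 0.35 for C7-C9. The diene part carries a bond order of 1.31 for C5-C2, a bond order of 1.48 for C1-C5 and a bond order of 1.55 for C2-C7. The alkene part carries a bond order of 1.56 for C8-C9. C1-C8 stands at 31% of its change in bond order, and C7-C9 stands at 34% of its change in bond order. I note a synchronicity of 0.95 at the transition state as well. At the transition state, C7-C9 and C1-C8 are about equally far along. Along the path the bonds change in one stage. The blind forecast that the transition state would be central does not hold: the saddle point is early.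

Now the charges, atom by atom. C1 shows a charge of -0.08 e on C1 at the reactant end of the path and a charge of -0.10 e on C1 at the transition state. C8 shows a charge of -0.11 e on C8 at the reactant end of the path and a charge of -0.13 e on C8 at the transition state. C7 shows a charge of -0.28 e on C7 at the reactant end of the path and a charge of -0.25 e on C7 at the transition state. C9 shows a charge of -0.30 e on C9 at the reactant end of the path and a charge of -0.27 e on C9 at the transition state.

The energy remains, and I fix its terms: unless something else is named, an energy here is an electronic energy at ωB97M-V/def2-TZVP on geometries from B3LYP-D3(BJ)/def2-SVP in the gas phase, and a barrier is counted from the minimum at the reactant end of the path. Over the whole step I have a reaction energy in electronic energy between the minima at the two ends of the path at ωB97M-V/def2-TZVP//B3LYP-D3(BJ)/def2-SVP in the gas phase that comes to -45.8 kcal/mol. Now the climb. Keeping the structures of the saddle point and of the minima on both sides as B3LYP-D3(BJ)/def2-SVP gave them, the barrier in electronic energy above the minimum at the reactant end of the path in the gas phase is 12.8 kcal/mol at B3LYP-D3(BJ)/def2-SVP, 15.2 kcal/mol at M06-2X/6-31G(d), 19.2 kcal/mol at ωB97X-D/6-311+G(d,p), 17.1 kcal/mol at ωB97X-D/def2-SVP and 18.8 kcal/mol at ωB97M-V/def2-TZVP. The blind forecast of 26.0 kcal/mol for the barrier in electronic energy above the minimum at the reactant end of the path at ωB97M-V/def2-TZVP//B3LYP-D3(BJ)/def2-SVP in the gas phase came out 7.2 kcal/mol too high.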